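`F[C:6]([CH:9]=[CH2:5])=[CH2:7].N#CCOC(=O)[CH:4]=[CH2:8]`

A fluorine atom sits on C6 of `F[C:6]([CH:9]=[CH2:5])=[CH2:7]`, the carbon that also carries the methylene end C7 and is bonded to C9, which leads on to the methylene end C5. In `N#CCOC(=O)[CH:4]=[CH2:8]` the cyanomethyl ester group sits on C4, and C8 is a bare methylene end. C5, C7, C8 and C9 carry only hydrogen. The step as drawn is `F[C:6]([CH:9]=[CH2:5])=[CH2:7].N#CCOC(=O)[CH:4]=[CH2:8]>>N#CCOC(=O)[C@H:4]1[CH2:5][CH:9]=[C:6](F)[CH2:7][CH2:8]1`. The step drawn here, read from left to right, is a Diels-Alder reaction. Two bonds form, C5-C4 and C7-C8, and a ring of six atoms closes in the product `N#CCOC(=O)[C@H:4]1[CH2:5][CH:9]=[C:6](F)[CH2:7][CH2:8]1`. C9-C6 rises to a double bond, while C5-C9, C6-C7 and C4-C8 each drop to a single bond. The fluorine stays on C6 and the ester group on C4, so these two carbons stand across the new ring from each other. The transition state on this path is exo, with the ester carbonyl group s-cis to the C4-C8 double bond.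

The forecaster reasoned that the ester group would withdraw density from C4 and C8 and that the other molecule would act as the donor. The forecaster judged that the fluorine would neither activate nor deactivate that molecule much. The forecaster expected the ester group to bring the barrier somewhat below that of the parent diene with ethylene. The forecaster reasoned that turning two pi bonds into two sigma bonds in a six-membered ring would be a downhill change. The forecaster assumed that the fluorine and the ester group would not change that much.

To put numbers on the climb, barriers are counted from the separated molecules; unless something else is named they are given in electronic energy, in the gas phase, at ωB97M-V/def2-TZVP//B3LYP-D3(BJ)/def2-SVP. The calculation gives a barrier of 16.1 kcal/mol in electronic energy above the separated molecules at ωB97M-V/def2-TZVP//B3LYP-D3(BJ)/def2-SVP in the gas phase. Concerning that height, the blind forecast of 20.0 kcal/mol for the barrier in electronic energy above the separated molecules at ωB97M-V/def2-TZVP//B3LYP-D3(BJ)/def2-SVP in the gas phase came out 3.9 kcal/mol too high.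

Other kinds of energy can be quoted for the same saddle point. Zero-point energy is the vibrational energy that a molecule retains even in its lowest quantum state. Next comes a barrier of 17.7 kcal/mol in electronic energy with zero-point energy above the separated molecules at ωB97M-V/def2-TZVP//B3LYP-D3(BJ)/def2-SVP in the gas phase. The ladder continues with a barrier of 17.0 kcal/mol in enthalpy above the separated molecules at ωB97M-V/def2-TZVP//B3LYP-D3(BJ)/def2-SVP in the gas phase. Its following rung is a barrier of 30.7 kcal/mol in free energy (harmonic, 1 atm) above the separated molecules at ωB97M-V/def2-TZVP//B3LYP-D3(BJ)/def2-SVP in the gas phase. Treating the low modes differently yields a barrier of 31.5 kcal/mol in free energy (low modes after Grimme, 1 atm) above the separated molecules at ωB97M-V/def2-TZVP//B3LYP-D3(BJ)/def2-SVP in the gas phase. The standard state is the last term on this ladder, with a barrier of 28.8 kcal/mol in free energy (harmonic, 1 M) above the separated molecules at ωB97M-V/def2-TZVP//B3LYP-D3(BJ)/def2-SVP in the gas phase and a barrier of 29.6 kcal/mol in free energy (low modes after Grimme, 1 M) above the separated molecules at ωB97M-V/def2-TZVP//B3LYP-D3(BJ)/def2-SVP in the gas phase.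

The method can be varied as well. Across the methods, the barrier in electronic energy above the separated molecules in the gas phase, always with the saddle point and the minima on both sides as optimised at B3LYP-D3(BJ)/def2-SVP, comes to 9.2 kcal/mol at B3LYP-D3(BJ)/def2-SVP, 12.5 kcal/mol at B3LYP-D3(BJ)/def2-TZVP, 13.1 kcal/mol at ωB97X-D/def2-SVP and 16.1 kcal/mol at ωB97M-V/def2-TZVP. Set against B3LYP-D3(BJ)/def2-SVP, B3LYP-D3(BJ)/def2-TZVP//B3LYP-D3(BJ)/def2-SVP raises the barrier, counted from the separated molecules, by 3.3 kcal/mol, both in electronic energy in the gas phase. Set against B3LYP-D3(BJ)/def2-SVP, ωB97X-D/def2-SVP//B3LYP-D3(BJ)/def2-SVP raises the barrier, counted from the separated molecules, by 3.9 kcal/mol, both in electronic energy in the gas phase.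

Solvent comes last. Going from the gas phase to a conductor-like polarizable continuum model of acetonitrile at B3LYP-D3(BJ)/def2-SVP, in electronic energy, raises the barrier, counted from the separated molecules, by 1.2 kcal/mol, and going from the gas phase to the SMD (solvation model based on density) continuum model of acetonitrile at B3LYP-D3(BJ)/def2-SVP, in electronic energy, moves the barrier, counted from the separated molecules, by 0.2 kcal/mol, which counts as about the same. With the other solvent, going from the gas phase to a conductor-like polarizable continuum model of toluene at B3LYP-D3(BJ)/def2-SVP, in electronic energy, moves the barrier, counted from the separated molecules, by 0.6 kcal/mol, which counts as about the same, and going from the gas phase to the SMD (solvation model based on density) continuum model of toluene at B3LYP-D3(BJ)/def2-SVP, in electronic energy, moves the barrier, counted from the separated molecules, by 0.0 kcal/mol, which counts as about the same.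

Where does the step lead? The path ends with a reaction energy of -44.5 kcal/mol in electronic energy between the minima at the two ends of the path at ωB97M-V/def2-TZVP//B3LYP-D3(BJ)/def2-SVP in the gas phase. The optimisation level gives a reaction energy of -42.9 kcal/mol in electronic energy between the minima at the two ends of the path at B3LYP-D3(BJ)/def2-SVP in the gas phase. The separated molecules give a reaction energy of -47.1 kcal/mol in electronic energy between the separate, relaxed molecules of the two sides at ωB97M-V/def2-TZVP//B3LYP-D3(BJ)/def2-SVP in the gas phase. The blind forecast of -40.0 kcal/mol for the reaction energy in electronic energy between the separate, relaxed molecules of the two sides at ωB97M-V/def2-TZVP//B3LYP-D3(BJ)/def2-SVP in the gas phase came out 7.1 kcal/mol too high.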